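`[C-:4]#[O+:7].[H]/N=[C:5](/C#N)[CH2:1]C`

Question: how high is the barrier for putting the carbon monoxide carbon C4 between C1 and C5 of the cyano imine, and what does the transition state look like?

The whole change reads `[C-:4]#[O+:7].[H]/N=[C:5](/C#N)[CH2:1]C>>[H]/N=[C:5](/C#N)[C:4](=[O:7])[CH2:1]C`. Partner A is `[C-:4]#[O+:7]`, which bears C4 and O7, and partner B is `[H]/N=[C:5](/C#N)[CH2:1]C`, which bears C1 and C5. As drawn, C1-C4 forms, C4-C5 forms and C1-C5 breaks, and the reacting atoms C1, C4 and C5 make a ring of three atoms at the transition state.

The forecaster thought at once of an alkyl shift with nothing to help it. It reasoned that no catalyst, no metal and no charge would support the migrating ethyl group. The forecaster argued that a strong carbon-carbon single bond would have to give way while the carbon of carbon monoxide takes up a carbanion-like group. The cyano group and the imine nitrogen on C5 were expected to give some help, since the forecaster judged that they would make C5 open to attack by the lone pair on C4. The primary ethyl carbon was expected to bring no assistance to its own migration. The forecaster concluded that the cost of the small cyclic arrangement would outweigh these aids, and it expected the climb from the encounter complex to be very hard. For the geometry, the forecaster reasoned that attack of C4 on C5 would open the process, so that C4-C5 should be the closer contact and C1-C4 the more distant one. The forecaster inferred that the saddle point should lie midway along the path, since it pictured both new bonds partly made and the old one partly undone.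

Now to the optimised saddle point, taking the geometry bond by bond. For the contact between the ethyl carbon and the incoming carbon, the structure has a C1-C4 distance of 2.28 Å at the transition state. The forecast of 2.10 Å for C1-C4 is 0.18 Å shorter than the calculated value. The link from the incoming carbon to the imine carbon comes out as a C4-C5 distance of 1.45 Å, and the same bond shows a C4-C5 distance of 1.55 Å at the product end of the path. On this second length, the blind forecast of 1.90 Å for C4-C5 at the transition state is 0.45 Å longer than the calculated value. The bond that has to go starts with a C1-C5 distance of 1.51 Å at the reactant end of the path and reaches a C1-C5 distance of 2.05 Å at the transition state.

How far has each bond come? A word on definitions is needed here: by bond order is meant the Wiberg bond order in the IAO basis, by charge the IAO charge, at B3LYP-D3(BJ)/def2-SVP. Going by these bond orders, C4-C5 has made 113% of its change in bond order at the transition state, while C1-C5 has made 62% of its change in bond order. For the remaining bond, C1-C4 has made 25% of its change in bond order. Over all of them, the three forming and breaking bonds have made 67% of their change in bond order on average. As for the place of the saddle point on the path, the blind forecast that the transition state would be central does not hold: the saddle point is late.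

Where does the energy go? For what comes next, energies are given in electronic energy at ωB97M-V/def2-TZVP//B3LYP-D3(BJ)/def2-SVP in the gas phase, unless something else is named, and a barrier is counted from the complex of the two partners. Splitting the system into its two molecules at the saddle-point geometry gives a decomposition in which the 0.6 kcal/mol of electronic energy to distort partner A, the 59.4 kcal/mol of electronic energy to distort partner B and the electronic interaction energy of 9.5 kcal/mol between them add up to the barrier of 69.5 kcal/mol in electronic energy above the separated molecules at B3LYP-D3(BJ)/def2-SVP in the gas phase. The two ends of the path are separated by a -1.2 kcal/mol reaction energy in electronic energy between the minima at the two ends of the path at ωB97M-V/def2-TZVP//B3LYP-D3(BJ)/def2-SVP in the gas phase. The answer to the first part of the question is a barrier in electronic energy above the complex of the two partners at ωB97M-V/def2-TZVP//B3LYP-D3(BJ)/def2-SVP in the gas phase that comes to 81.3 kcal/mol. The blind forecast of 60.0 kcal/mol for the barrier in electronic energy above the complex of the two partners at ωB97M-V/def2-TZVP//B3LYP-D3(BJ)/def2-SVP in the gas phase lies 21.3 kcal/mol under the calculated value.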